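Start with the ring of five reacting atoms at the saddle point, the ring in which the bonds change, and read it off the reaction as drawn: `C=C/[CH:7]=[N+:8](/C)[O-:4].C1[CH:1]=[CH:5]1>>C=C[C@@H:7]1[N:8](C)[O:4][C@H:5]2C[C@@H:1]12`. Which atoms are they? C7, N8 and O4 come from the nitrone, and C1 and C5 come from the cyclopropene. Take the nitrone. C7 carries one hydrogen and a vinyl group and is doubly bonded to N8. N8 carries a methyl group, bears the formal plus charge and is singly bonded to O4, which bears the formal minus charge. Now take the other partner. C1 and C5 are joined by the double bond of a three-membered ring, each carries one hydrogen, and the third ring atom is a methylene carbon.

What must happen to get from left to right? Look at the two ends of the chain of three atoms, C7 and O4. C7 has to reach C1 and O4 has to reach C5, so two bonds form: C7-C1 and O4-C5. And the two double bonds? C7-N8 drops to a single bond, and C1-C5 drops to a single bond. What becomes of the formal charges? The product as drawn bears none. Where does that leave the product? C7, N8, O4, C5 and C1 make up a saturated ring of five atoms, and that ring shares C1-C5 with the three-membered ring. The product as drawn has defined stereocentres at C7, C5 and C1. Which arrangement of the partners is this? The transition state here is the endo one.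

Energies are electronic, at B3LYP-D3(BJ)/def2-SVP; the barrier is counted from the complex of the two partners; each number in a solvent rests on single points at the gas-phase geometries and is set against the gas phase; 0.5 kcal/mol or less counts as about the same. The calculation gives this step a barrier of 12.1 kcal/mol in the gas phase. In acetonitrile the conductor-like model raises the barrier by 1.5 kcal/mol and SMD raises it by 1.2 kcal/mol. C1 and C5 keep the methylene carbon on both sides of the arrow. In toluene the conductor-like model raises the barrier by 0.8 kcal/mol and SMD raises it by 0.9 kcal/mol. Of the two solvents in the conductor-like model, acetonitrile gives the higher barrier, by 0.7 kcal/mol. The vinyl group on C7 and the methyl group on N8 stand as drawn on both sides of the arrow. The charges are IAO charges. The labelled atoms are C7, N8 and O4 of the nitrone and C1 and C5 of the cyclopropene; at them C7-C1 and O4-C5 form, C7-N8 and C1-C5 drop to single bonds, and N8-O4 is drawn single on both sides. The labelled atoms bear 0.23 e less charge, whatever its sign, at the transition state than at the reactant end of the path. Take 100 steps computed alike whose labelled atoms bear over 0.10 e less charge, signs aside, at the transition state: acetonitrile in the conductor-like model lowers the barrier in 31 of them, leaves it about the same in 35 and raises it in 34; this step is among the 34 with the higher barrier; in SMD acetonitrile raises this step's barrier.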